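What can be read off the drawing before any number is asked for? The reactant `C=[CH:4][C:8](=O)[CH2:3][C:6](=O)CO` has two carbonyl carbons, C8 and C6, joined through the methylene carbon C3. C8 carries the vinyl group through C4, and C6 carries the hydroxymethyl group. The products are `C=[CH:4][C:6](=O)CO` and the ketene `O=[C:8]=[CH2:3]`. To get there, C6-C4 forms, C3-C6 breaks and C8-C4 breaks, while C3-C8 rises to a double bond. The reacting atoms C4, C8, C3 and C6 form a ring of four atoms at the transition state.

What would one expect from the structures alone? The forecaster reasoned that a vinyl carbon must move from one carbonyl carbon to the other through a four-centre arrangement. It reasoned that no lone pair or heteroatom would help in trading one carbon-carbon single bond for another, so the barrier should be that of a thermal four-centre fragmentation. The forecaster thought that the oxygen on C8 could take up the charge left on the methylene carbon, so C3-C6 should stretch before C6-C4 closes. The forecaster pictured the vinyl shift as a second event, so the path would run in two stages. The forecaster judged that the products, a cumulene and a conjugated enone, would keep the energy cost of the reaction moderate, so the transition state should be central.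

Two conventions have to be known before any of this can be tested. For the bonds, the bond orders are of Wiberg's kind, in the IAO basis. For the heights, energies are given in electronic energy at B3LYP-D3(BJ)/def2-SVP in the gas phase, unless something else is named, and a barrier is counted from the minimum at the reactant end of the path.

Where do the three bonds stand on the way up, and what has been paid there? In the calculation, at 25% of the stretch of the path in which the bonds change the electronic energy at B3LYP-D3(BJ)/def2-SVP in the gas phase is 56.6 kcal/mol above the minimum at the reactant end of the path, with C6-C4 at 1.95 Å (bond order 0.28), C3-C6 at 1.57 Å (0.90), C8-C4 at 1.75 Å (0.76). The things to compare at this point are the contact from C4 to C6 and the two bonds that have to go.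

How high is the top? The path culminates in a 79.0 kcal/mol barrier in electronic energy above the minimum at the reactant end of the path at B3LYP-D3(BJ)/def2-SVP in the gas phase. A second functional on the same geometry yields an 81.5 kcal/mol barrier in electronic energy above the minimum at the reactant end of the path at ωB97M-V/def2-TZVP//B3LYP-D3(BJ)/def2-SVP in the gas phase. On the height, the blind forecast of 58.0 kcal/mol for the barrier in electronic energy above the minimum at the reactant end of the path at B3LYP-D3(BJ)/def2-SVP in the gas phase lies 21.0 kcal/mol under the calculated value.

Where on the path does that top sit? The transition state lies at 50% of the stretch of the path in which the bonds change. The blind forecast that the transition state would be central holds: judged by how far the bond changes have come, the transition state is central.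

Which of the bonds has come how far there? The computed bond orders say that at the transition state, C6-C4 is further along than C3-C6, and at the transition state, C8-C4 is further along than C3-C6. The same question can be put to the whole path by asking where each bond reaches its midpoint. For the new bond, C6-C4 is half changed at 38% of the stretch of the path in which the bonds change. For the bond between the methylene carbon and C6, C3-C6 is half changed at 67% of that stretch. As to the sequence, the blind forecast that C3-C6 would change before C6-C4 along the path does not hold: along the path C3-C6 lags behind C6-C4.

Is there a pause between these changes? Concerning the course of the path, the forecast that the path would run in two stages does not hold: the path runs in one stage.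

What remains to be looked at is the product end, where the ketene fragment and the enone part. Close to the end of the stretch, at 97% of the stretch of the path in which the bonds change the electronic energy at B3LYP-D3(BJ)/def2-SVP in the gas phase is 37.6 kcal/mol above the minimum at the reactant end of the path, with C6-C4 at 1.49 Å (bond order 1.01), C3-C6 at 2.26 Å (0.13), C8-C4 at 2.68 Å (0.01).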